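The forecaster had the structures in view, together with the bonds that change, the level of theory, the medium and what was asked, and it saw no number of the calculation. What lay before it was this step: `CC[C:1]#[N+:2][CH2-:3].COC(=O)[CH:5]=[CH2:6]>>CC[C:1]1=[N:2][CH2:3][C@@H:5](C(=O)OC)[CH2:6]1`. The step drawn here, read from left to right, is a 1,3-dipolar cycloaddition of a nitrile ylide to an alkene. Partner A is `[CH2-:3][N+:2]#[C:1]CC`, which bears C1, N2 and C3, and partner B is `[CH2:6]=[CH:5]C(=O)OC`, which bears C5 and C6. In partner A, C1 carries the ethyl group and is triple-bonded to N2, which bears the formal positive charge; N2 is joined to C3, a methylene end with the formal negative charge. In partner B, C5 bears the ester group and is double-bonded to C6, a methylene end. Two bonds form, C1-C6 and C3-C5, the triple bond C1-N2 drops to a double bond, and the double bond C6-C5 drops to a single bond. The product as drawn holds a five-membered ring with one nitrogen atom and a ring double bond.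

The forecaster reasoned that the negatively charged C3 would be the strongly nucleophilic end of partner A and that C1 would be its electron-poorer end, a premise that is probably mistaken, since the nucleophilic end of such a nitrile ylide is usually the nitrile carbon, C1. The forecaster expected C6 to be the electrophilic carbon of partner B because the ester group would withdraw density through conjugation, and it expected C5 to be the less electrophilic end. Partner A should be a high-lying, very reactive dipole, and the electronic match with partner B should be good, so the forecaster expected a low barrier for the best approach. From its probably mistaken premise about the ends of partner A, the forecaster judged the drawn pairing of C3 with C5 and C1 with C6 to be mismatched, and it reasoned that this path would lie above the best possible approach. On the same premise, neither forming bond should enjoy a clear donor-acceptor match, so both contacts should be long and of similar length. The forecaster reasoned that C1-C6 would be the shorter contact, since C1 would be less encumbered than C5 with its ester group. The forecaster concluded that a low barrier and a strongly exothermic ring closure would place the transition state early.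

The transition state in the calculation has the ester carbonyl group s-cis to the reacting double bond C6-C5 and has a single imaginary frequency of 167i cm-1. What follows is electronic energy at ωB97M-V/def2-TZVP on geometries from B3LYP-D3(BJ)/def2-SVP in the gas phase, with each barrier counted from the complex of the two partners, wherever nothing else is named. The climb to this point is a barrier of 2.6 kcal/mol in electronic energy above the complex of the two partners at ωB97M-V/def2-TZVP//B3LYP-D3(BJ)/def2-SVP in the gas phase. The blind forecast of 11.0 kcal/mol for the barrier in electronic energy above the complex of the two partners at ωB97M-V/def2-TZVP//B3LYP-D3(BJ)/def2-SVP in the gas phase came out 8.4 kcal/mol too high. For the whole step the calculation arrives at a reaction energy that comes to -74.6 kcal/mol in electronic energy between the minima at the two ends of the path at ωB97M-V/def2-TZVP//B3LYP-D3(BJ)/def2-SVP in the gas phase.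

The two forming contacts come next. The optimised structure has C1-C6 at 2.38 Å at the transition state. The forecast of 2.30 Å for C1-C6 came out 0.08 Å too short, which counts as a hit. The finished ring has C1-C6 at 1.52 Å at the product end of the path. Across the other pair of reacting atoms, the saddle point shows C3-C5 at 2.77 Å at the transition state. The forecast of 2.38 Å for C3-C5 came out 0.39 Å too short. Ring closure brings C3-C5 at 1.57 Å at the product end of the path.

The energy spent on reshaping each partner is the next question. Partner A carries an electronic distortion energy of partner A of 5.3 kcal/mol at B3LYP-D3(BJ)/def2-SVP in the gas phase. Partner B carries an electronic distortion energy of partner B of 2.2 kcal/mol at B3LYP-D3(BJ)/def2-SVP in the gas phase. Set against these stands an electronic interaction energy of -12.1 kcal/mol between the two distorted partners at the transition state at B3LYP-D3(BJ)/def2-SVP in the gas phase.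

The orbitals of the two partners come after that. Partner A has the HOMO of partner A at -5.3 eV at B3LYP-D3(BJ)/def2-SVP and the LUMO of partner A at -0.1 eV at B3LYP-D3(BJ)/def2-SVP. Partner B has the HOMO of partner B at -7.6 eV at B3LYP-D3(BJ)/def2-SVP and the LUMO of partner B at -1.4 eV at B3LYP-D3(BJ)/def2-SVP. Of the two possible pairings, the gap from the HOMO of partner B to the LUMO of partner A at B3LYP-D3(BJ)/def2-SVP, 7.5 eV, is larger than the gap from the HOMO of partner A to the LUMO of partner B at B3LYP-D3(BJ)/def2-SVP, 3.9 eV.

The electrons at the saddle point remain to be described. By bond order is meant the Wiberg bond order in the IAO basis, by charge the IAO charge, at B3LYP-D3(BJ)/def2-SVP. Partner A has given up 0.19 e of charge at the transition state, and partner B has taken up 0.19 e of charge at the transition state. The forming bonds appear as C1-C6 with a bond order of 0.24 at the transition state and C3-C5 with a bond order of 0.13. Among the bonds present in the partners, the structure has C6-C5 with a bond order of 1.67 and C3-N2 with a bond order of 1.51. C1-C6 has covered 19% of the way to its product bond order, and C3-C5 has covered 11% of the way to its product bond order. On average the two forming bonds stand at 15% of their change in bond order, with a synchronicity of 0.73 at the transition state. As to where the transition state lies on the path, the blind forecast that the transition state would be early holds: the transition state is early.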